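On seeing `C[CH2:6][CH2:3][C@@:8](N)(O)[CH:2]=O` set beside `[CH2:3]=[C:8](N)O` and `C[CH2:6][CH:2]=O`, the forecaster thought of a formyl carbon handed from one carbon to another within a closed array. The drawn structures say what has to happen. C2 carries the aldehyde oxygen and is bonded to C8, which also bears the amino and hydroxyl groups. C8-C2 breaks, C3-C6 breaks, C6-C2 forms, and C8-C3 rises to a double bond. The reacting atoms C2, C8, C3 and C6 form a ring of four atoms at the transition state.

The forecaster reasoned that a carbon fragment passed across such a ring would be forced into a five-bonded arrangement with poor overlap. It reasoned that the cost should therefore be very high. The forecaster thought that the lone pairs on nitrogen and oxygen at C8 would ease the departure of C2, and that this relief would take away only part of the cost. The forecaster judged the two sides of the reaction to be close in energy, so the saddle point should sit in the middle of the path. It expected the new bond C6-C2 to be long there, and it expected C8-C2 to be clearly stretched, with the two distances close to each other.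

What has to be known before anything else? The geometry of the saddle point. How long is the new bond there? The optimised structure has C6-C2 measuring 2.01 Å at the transition state, against C6-C2 measuring 1.50 Å at the product end of the path. On that distance, the blind forecast of 2.15 Å for C6-C2 at the transition state is 0.14 Å longer than the calculated value and counts as a hit. And the bond that lets the formyl carbon go? It starts with C8-C2 measuring 1.54 Å at the reactant end of the path, and the saddle point shows C8-C2 measuring 1.71 Å at the transition state. The forecast of 2.10 Å for C8-C2 is 0.39 Å longer than the calculated value. The third bond of the ring remains to be asked about: the calculation finds C3-C6 measuring 2.32 Å.

Lengths alone do not say how far each bond has come, and for that a scale is needed: by bond order is meant the Wiberg bond order in the IAO basis, by charge the IAO charge, at B3LYP-D3(BJ)/def2-SVP. On this scale C6-C2 stands at 47% of its change in bond order at the transition state, and C8-C2 stands at 34% of its change in bond order. For the bond of the propyl chain, C3-C6 stands at 72% of its change in bond order. What does this give over the ring as a whole? In the computed bond orders, on average the three forming and breaking bonds stand at 51% of their change in bond order. As to where the saddle point lies along the path, the blind forecast that the transition state would be central holds: the transition state is central.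

Is this structure a true saddle point, and which motion carries it over? It has a single imaginary frequency of 820i cm-1, and C6-C2 makes up 52% of the stretching of the three forming and breaking bonds in the imaginary mode.

Only the height is left, and a height needs a convention: unless something else is named, an energy here is an electronic energy at M06-2X/def2-TZVP on geometries from B3LYP-D3(BJ)/def2-SVP in the gas phase, and a barrier is counted from the minimum at the reactant end of the path. How do the two ends of the path compare? Between them the computation yields a reaction energy in electronic energy between the minima at the two ends of the path at M06-2X/def2-TZVP//B3LYP-D3(BJ)/def2-SVP in the gas phase that comes to 10.9 kcal/mol. At this level, the product end lies further above the reactant end than the forecaster's guess of two sides close in energy would suggest. How high is the climb from the reactant? It comes out as an 89.4 kcal/mol barrier in electronic energy above the minimum at the reactant end of the path at M06-2X/def2-TZVP//B3LYP-D3(BJ)/def2-SVP in the gas phase. Against this number, the blind forecast of 62.0 kcal/mol for the barrier in electronic energy above the minimum at the reactant end of the path at M06-2X/def2-TZVP//B3LYP-D3(BJ)/def2-SVP in the gas phase lies 27.4 kcal/mol under the calculated value.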